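How far does the barrier of this step, `N#CC[N:1]=[N+:3]=[N-:4].C[C:9]#[C:6]C=O>>C[c:9]1[n:1](CC#N)[n:3][n:4][c:6]1C=O`, depend on the kind of calculation, and which bonds change in it?

Start with the groups as drawn. The azide `N#CC[N:1]=[N+:3]=[N-:4]` has a cyanomethyl group on N1: a methylene carbon joins N1 to the cyano group. N1 is one end of a chain of three nitrogens. N3 stands in the middle with a formal plus charge, and N4 at the other end carries a formal minus charge and no substituent. The alkyne `C[C:9]#[C:6]C=O` has a methyl group on C9 and an aldehyde group on C6, so the two carbons of the triple bond bear different groups. The carbonyl carbon of the aldehyde group is joined directly to C6.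

As drawn, from left to right, this step is a 1,3-dipolar cycloaddition of an azide to an alkyne.

The labels show how the two ends of the azide chain pair with the two alkyne carbons: N1 goes with C9, and N4 goes with C6. Two bonds form, N1-C9 and N4-C6. The other changes lie in bonds already present. C9-C6 is a triple bond in the alkyne and a ring bond in the product. N1-N3 and N3-N4 are drawn as double bonds in the azide and are ring bonds in the product. At the saddle point the reacting atoms N1, N3, N4, C6 and C9 form a ring of five atoms.

The product `C[c:9]1[c:6](C=O)[n:4][n:3][n:1]1CC#N` has a new five-membered ring of three nitrogens and two carbons, and it carries no formal charges. In that ring N1 bears the cyanomethyl group, C9 the methyl group and C6 the aldehyde group.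

Geometries from B3LYP-D3(BJ)/def2-SVP; on them electronic energies in the gas phase, barriers from the separated molecules. This step's barrier reads 20.6 kcal/mol at M06-2X/def2-TZVP and 18.0 kcal/mol at ωB97M-V/def2-TZVP, a move by -2.6 kcal/mol. The class's own record, 125 steps computed alike: a median move of -2.7 kcal/mol, eight of ten from -3.2 kcal/mol to -2.3 kcal/mol: this step lies inside that span. The barrier at M06-2X/def2-TZVP with the class's median added came within 0.5 kcal/mol of the barrier at ωB97M-V/def2-TZVP in eight of ten or more of these steps: allow for as much on a next step of the class. For this step too the sum came within the allowance: 17.9 kcal/mol, 0.1 kcal/mol from its barrier at ωB97M-V/def2-TZVP.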